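Student: I have an azide and an alkyne here. What happens between them when they react, and how high is the climb?

Tutor: Let's take it slowly, beginning with the drawing itself. Here is the reaction with its reacting atoms numbered: `N#CC[N:2]=[N+:4]=[N-:8].Fc1ccccc1[C:6]#[CH:1]>>N#CC[n:2]1[n:4][n:8][cH:1][c:6]1-c1ccccc1F`. Take the azide on the left. Its three nitrogens form a chain, N2, N4, N8, with a formal plus charge on N4 and a formal minus charge on N8. N2 is the end of the chain that carries the substituent, a methylene group, and that methylene bears a cyano group. N8, at the other end, has no substituent.

Now the alkyne. C6 and C1 are joined by a triple bond. C1 is the terminal carbon and carries a hydrogen. C6 carries a benzene ring, and that ring has a fluorine on the ring carbon right next to the one bonded to C6.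

On the right of the drawing, a five-membered ring stands in the product. Two bonds form: N2-C6 and N8-C1. So the carbon with the benzene ring ends up bonded to the nitrogen with the methylene group, and the carbon with the hydrogen ends up bonded to the terminal nitrogen. The cyano group and the fluorine keep their places in the drawing.

As drawn, from left to right, this step is a 1,3-dipolar cycloaddition of an azide to an alkyne.

So far that is the drawing alone. What the calculation adds comes with two conventions. Unless the sentence names something else, read every energy as electronic energy at B3LYP-D3(BJ)/def2-SVP in the gas phase and every barrier as measured from the complex of the two partners. Bond orders are Wiberg bond orders in the IAO basis.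

Now follow the path from the reactant end, and keep your eye on the pairs N2 and C6, N8 and C1. 24% of the way along the stretch of the path in which the bonds change, the electronic energy at B3LYP-D3(BJ)/def2-SVP in the gas phase lies 19.1 kcal/mol above the complex of the two partners; N2-C6 measures 2.29 Å (bond order 0.20), N8-C1 measures 2.16 Å (0.28).

Where does the transition state lie? The transition state is reached at 28% of the stretch of the path in which the bonds change.

How high is the barrier at that point? The calculation gives a barrier of 19.3 kcal/mol in electronic energy above the complex of the two partners at B3LYP-D3(BJ)/def2-SVP in the gas phase. Beside it stands a barrier of 23.5 kcal/mol in electronic energy above the complex of the two partners at ωB97M-V/def2-TZVP//B3LYP-D3(BJ)/def2-SVP in the gas phase.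

How far have the two forming bonds come at this point? At the transition state the two forming bonds stand, on average, at 22% of their change in bond order; under 40% counts as early and over 60% as late, so it is early; the per cent of the stretch measures something else, the place on the way. Along the path the bonds change in one stage.

Now go beyond the transition state. Look again at the atoms N2, C6, N8 and C1. 74% of the way along the stretch of the path in which the bonds change, the electronic energy at B3LYP-D3(BJ)/def2-SVP in the gas phase lies 20.5 kcal/mol below the complex of the two partners; N2-C6 measures 1.78 Å (bond order 0.82), N8-C1 measures 1.55 Å (1.04).

At 74% of that stretch the path is not yet at its end: the energy there lies 45.8 kcal/mol above the minimum at the product end of the path. The step comes with a reaction energy of -66.3 kcal/mol in electronic energy between the minima at the two ends of the path at B3LYP-D3(BJ)/def2-SVP in the gas phase.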